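Two bonds have to be made in `CC[N:5]=[N+:4]=[N-:7].CC(C)/[CH:9]=[CH:1]/C>>CC[N:5]1[N:4]=[N:7][C@H:1](C)[C@H:9]1C(C)C`: N5-C9 and N7-C1. Neither is present on the left, and both stand in the ring on the right. Drawn double on the left, N5-N4 drops to a single bond, and C9-C1 drops to a single bond too. The step drawn here, read from left to right, is a 1,3-dipolar cycloaddition of an azide to an alkene.

What has to be known ahead of any number? Where the structures come from. The saddle point and the minima on both sides were optimised at B3LYP-D3(BJ)/def2-SVP, and at that saddle point the reacting atoms form a ring of five atoms. Every other level named below is a single point on those geometries: the structures stay as they are, and only the energy evaluated on them is new. That leaves three questions. How high does the saddle point stand? How far does that figure change from level to level? And what happens to the energy of the whole reaction?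

Unless something else is named, barriers are counted from the separated molecules and given in electronic energy, in the gas phase, at B3LYP-D3(BJ)/def2-SVP.

A careful reader asks for the differences ahead of the barriers themselves, one level at a time. Take B3LYP/6-31G(d) to begin with. In electronic energy in the gas phase, the change from B3LYP-D3(BJ)/def2-SVP to B3LYP/6-31G(d)//B3LYP-D3(BJ)/def2-SVP raises the barrier, counted from the separated molecules, by 8.2 kcal/mol. Next, keep that functional's name and change the basis set. In electronic energy in the gas phase, the change from B3LYP-D3(BJ)/def2-SVP to B3LYP/def2-SVP//B3LYP-D3(BJ)/def2-SVP raises the barrier, counted from the separated molecules, by 8.9 kcal/mol. What of another functional, with another basis set beside it? PBE0-D3(BJ)/def2-TZVP is the level to ask. In electronic energy in the gas phase, the change from B3LYP-D3(BJ)/def2-SVP to PBE0-D3(BJ)/def2-TZVP//B3LYP-D3(BJ)/def2-SVP raises the barrier, counted from the separated molecules, by 4.0 kcal/mol. One level remains to be examined, ωB97X-D/6-311+G(d,p). In electronic energy in the gas phase, the change from B3LYP-D3(BJ)/def2-SVP to ωB97X-D/6-311+G(d,p)//B3LYP-D3(BJ)/def2-SVP raises the barrier, counted from the separated molecules, by 5.3 kcal/mol.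

Differences need a starting figure, so what are the barriers themselves? The saddle point as optimised carries a barrier that comes to 14.1 kcal/mol above the separated molecules, in electronic energy at B3LYP-D3(BJ)/def2-SVP in the gas phase. In the order used above, the step then has a barrier that comes to 22.3 kcal/mol above the separated molecules, in electronic energy at B3LYP/6-31G(d)//B3LYP-D3(BJ)/def2-SVP in the gas phase. Beside it stands a barrier that comes to 23.0 kcal/mol above the separated molecules, in electronic energy at B3LYP/def2-SVP//B3LYP-D3(BJ)/def2-SVP in the gas phase. The third single point brings a barrier that comes to 18.1 kcal/mol above the separated molecules, in electronic energy at PBE0-D3(BJ)/def2-TZVP//B3LYP-D3(BJ)/def2-SVP in the gas phase. The set closes with a barrier that comes to 19.4 kcal/mol above the separated molecules, in electronic energy at ωB97X-D/6-311+G(d,p)//B3LYP-D3(BJ)/def2-SVP in the gas phase.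

Now the whole reaction, from the two molecules on the left to the ring on the right: what does each level make of it? The step starts from a -29.8 kcal/mol reaction energy between the separate, relaxed molecules of the two sides, in electronic energy at B3LYP-D3(BJ)/def2-SVP in the gas phase. The same order of levels brings a -22.0 kcal/mol reaction energy between the separate, relaxed molecules of the two sides, in electronic energy at B3LYP/6-31G(d)//B3LYP-D3(BJ)/def2-SVP in the gas phase. Next comes a -20.9 kcal/mol reaction energy between the separate, relaxed molecules of the two sides, in electronic energy at B3LYP/def2-SVP//B3LYP-D3(BJ)/def2-SVP in the gas phase. The third single point gives a -31.8 kcal/mol reaction energy between the separate, relaxed molecules of the two sides, in electronic energy at PBE0-D3(BJ)/def2-TZVP//B3LYP-D3(BJ)/def2-SVP in the gas phase. The step ends the set with a -34.1 kcal/mol reaction energy between the separate, relaxed molecules of the two sides, in electronic energy at ωB97X-D/6-311+G(d,p)//B3LYP-D3(BJ)/def2-SVP in the gas phase.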